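What can be read off the drawn structures before any energy is asked for? In `COC(=O)[C:3](C#N)=[N+:4]=[N-:1]` the carbon C3 bears a methyl ester group and a cyano group, and it is joined to N4, which is joined to the terminal N1. In `N#C[CH:9]=[CH2:5]` the carbon C9 bears a cyano group, while C5 is a plain methylene end. The product `COC(=O)[C@:3]1(C#N)[N:4]=[N:1][C@@H:9](C#N)[CH2:5]1` holds a five-membered ring. Two new bonds close it: C3-C5 forms and N1-C9 forms. C5-C9 and C3-N4 each drop to a single bond.

How high should the climb be? The forecaster reasoned that the ester and cyano groups on C3 spread out its negative charge and make it a weak nucleophile. It reasoned that the alkene is poor in electrons as well, so that the orbital interaction between the partners should be weak. A barrier above that of a simple diazoalkane with the same alkene was expected. For the reaction energy, the forecaster argued that trading pi bonds for two sigma bonds should release energy, but that some of the gain should be given back once C3 becomes tetrahedral and its two groups lose their conjugation.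

A number means nothing until its convention is known: energies are given in electronic energy at ωB97M-V/def2-TZVP//B3LYP-D3(BJ)/def2-SVP in the gas phase, unless something else is named, and a barrier is counted from the separated molecules. For the saddle point, where the reacting atoms form a ring of five, the calculation finds a barrier of 20.2 kcal/mol in electronic energy above the separated molecules at ωB97M-V/def2-TZVP//B3LYP-D3(BJ)/def2-SVP in the gas phase. On that height: the blind forecast of 19.0 kcal/mol for the barrier in electronic energy above the separated molecules at ωB97M-V/def2-TZVP//B3LYP-D3(BJ)/def2-SVP in the gas phase lies 1.2 kcal/mol under the calculated value and counts as a hit. The other side of the step comes out as a reaction energy of -24.0 kcal/mol in electronic energy between the separate, relaxed molecules of the two sides at ωB97M-V/def2-TZVP//B3LYP-D3(BJ)/def2-SVP in the gas phase. The blind forecast of -24.0 kcal/mol for the reaction energy in electronic energy between the separate, relaxed molecules of the two sides at ωB97M-V/def2-TZVP//B3LYP-D3(BJ)/def2-SVP in the gas phase is exactly the calculated value and counts as a hit.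

Which kind of energy is meant? With vibrations in their ground state included, going from electronic energy to electronic energy with zero-point energy at B3LYP-D3(BJ)/def2-SVP in the gas phase raises the barrier, counted from the separated molecules, by 1.1 kcal/mol. The enthalpy of activation is the heat content of the transition state minus that of the starting point, thermal terms included. Here going from electronic energy to enthalpy at B3LYP-D3(BJ)/def2-SVP in the gas phase moves the barrier, counted from the separated molecules, by 0.5 kcal/mol, which counts as about the same. The free energy is the next kind to ask about, and the same saddle point then has a barrier of 33.6 kcal/mol in free energy (harmonic, 1 atm) above the separated molecules at ωB97M-V/def2-TZVP//B3LYP-D3(BJ)/def2-SVP in the gas phase. Treating the low modes differently yields a barrier of 34.4 kcal/mol in free energy (low modes after Grimme, 1 atm) above the separated molecules at ωB97M-V/def2-TZVP//B3LYP-D3(BJ)/def2-SVP in the gas phase. Changing the standard state as well leaves a barrier of 32.5 kcal/mol in free energy (low modes after Grimme, 1 M) above the separated molecules at ωB97M-V/def2-TZVP//B3LYP-D3(BJ)/def2-SVP in the gas phase.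

From where is all this counted? The two partners can form a complex, and from that zero the computed climb is a barrier of 26.1 kcal/mol in electronic energy above the complex of the two partners at ωB97M-V/def2-TZVP//B3LYP-D3(BJ)/def2-SVP in the gas phase. How far apart do the two zeros lie at the level of the geometry? There, counted from the complex of the two partners the barrier in electronic energy at B3LYP-D3(BJ)/def2-SVP in the gas phase is 7.4 kcal/mol higher than counted from the separated molecules. The depth of the complex is no sharp number here: in a double-zeta basis close partners borrow each other's basis functions, and that lowers both the complex and the transition state by a few kcal/mol against the separated molecules.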